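Which bonds have to break, and which have to change, when this reaction runs from left to right: `CC(C)(C)[C:4]1=[C:8](c2ccco2)[C:2](=[O:1])[C:6](=[O:9])[O:10]1>>CC(C)(C)[C:4]([C:8](c1ccco1)=[C:2]=[O:1])=[O:10].[C-:6]#[O+:9]`?

The step drawn here, read from left to right, is a loss of carbon monoxide from a furan-2,3-dione to an alpha-oxoketene.

Two bonds have to break, O10-C6 and C6-C2, and the drawing shows no bond forming between atoms that were unconnected. Everything else is a change of bond order among atoms that stay bonded to each other.

Start with the reactant, `CC(C)(C)[C:4]1=[C:8](c2ccco2)[C:2](=[O:1])[C:6](=[O:9])[O:10]1`. It holds a five-membered ring of four carbons and one oxygen. Walk around it: O10 is bonded to C6 and to C4, C4 is double-bonded to C8, C8 is bonded to C2, and C2 is bonded to C6. C2 and C6 are neighbouring carbonyl carbons, C2 bearing O1 and C6 bearing O9, each by a double bond. C4 bears a tert-butyl group. C8 bears a furyl group, attached through the carbon next to the furan oxygen. The bonds of both groups stay outside the list of changes.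

Now the bonds that remain. O10-C4 rises to a double bond, and C8-C4 drops to a single bond. C2-C8 rises to a double bond. C6-O9 rises to a triple bond.

Two molecules stand on the right. C6 and O9 leave the ring as `[C-:6]#[O+:9]`, with a formal negative charge on C6 and a formal positive charge on O9. The other molecule, `CC(C)(C)[C:4](=[O:10])[C:8](=[C:2]=[O:1])c1ccco1`, is an open chain: C4 is now a ketone carbon bearing the tert-butyl group, and C8 bears the furyl group and the new double bond to C2. C2 carries O1 by a double bond on both sides of the arrow.

Both barriers are electronic energies in the gas phase, counted from the reactant at its lowest located minimum, on geometries from B3LYP-D3(BJ)/def2-SVP.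

Between M06-2X/def2-TZVP and ωB97M-V/def2-TZVP this step's barrier moves by -1.6 kcal/mol: from 33.1 kcal/mol to 31.5 kcal/mol.

The 219 steps of its class computed alike show -1.0 kcal/mol in the median for that change, eight of ten between -1.5 kcal/mol and -0.4 kcal/mol: this step lies under the lower end of that span.

A next step of this class computed alike: its barrier at M06-2X/def2-TZVP plus the class's median, give or take 0.6 kcal/mol, is what to expect at ωB97M-V/def2-TZVP: it held in eight of ten or more of these steps.

On this step itself 33.1 kcal/mol with the median added gives 32.1 kcal/mol, 0.6 kcal/mol from the 31.5 kcal/mol at ωB97M-V/def2-TZVP: within that allowance.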